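Which bonds change in the step `CC(C)/[CH:1]=[S+:8]/[O-:3].CC[C:4]#[CH:9]>>CC[C:4]1=[CH:9][C@@H:1](C(C)C)[S:8][O:3]1`, and what is its barrier? C1-C9 and O3-C4 are the two new bonds that have to be made. C1-S8 drops to a single bond, and C9-C4 goes from a triple bond to a double bond. No bond breaks outright, and S8-O3 is drawn as a single bond on both sides of the arrow. The step drawn here, read from left to right, is a 1,3-dipolar cycloaddition of a sulfine (a thiocarbonyl oxide) to an alkyne.

The sulfine supplies a three-atom unit, the chain C1, S8, O3. C1 bears the isopropyl group and one hydrogen, and a double bond joins it to S8. S8 carries a formal positive charge. O3 is bonded to S8 alone and carries a formal negative charge, so the molecule is neutral overall. The other reactant is a terminal alkyne: C9 is the end carbon and bears one hydrogen, while C4 is the internal carbon and bears the ethyl group. As drawn, the sulfine carbon C1 pairs with the terminal carbon C9, and the oxygen O3 pairs with the ethyl-bearing carbon C4. S8 gains no new partner atom.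

New in the product is a five-membered ring of C1, C9, C4, O3 and S8, with no formal charges. C4 now bears O3 beside its ethyl group, and C1 is a stereocentre bearing the isopropyl group, hydrogen, S8 and C9, drawn as one enantiomer.

Counted from the separated molecules: electronic energies, gas phase, geometries from B3LYP-D3(BJ)/def2-SVP throughout. 10.2 kcal/mol at B3LYP-D3(BJ)/def2-SVP, 20.4 kcal/mol at ωB97M-V/def2-TZVP: this step's barrier moves by +10.2 kcal/mol between the two. Over 511 steps of the class, computed alike, that change has a median of +10.6 kcal/mol; its middle eight tenths run from +9.5 kcal/mol to +11.7 kcal/mol: this step lies inside that span. Add the class's median to a barrier at B3LYP-D3(BJ)/def2-SVP: in eight of ten or more of these steps the sum lay within 1.1 kcal/mol of the barrier at ωB97M-V/def2-TZVP; on a next step of the class allow for as much. For this step the sum is 20.8 kcal/mol and the barrier at ωB97M-V/def2-TZVP 20.4 kcal/mol: 0.4 kcal/mol apart, within the allowance.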